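Let us look at what sits around the reacting atoms in `C=C[C:6](C(=O)OC)=[N+:4]=[N-:9].FC(F)[C:5]#[CH:3]>>C=C[C@:6]1(C(=O)OC)[N:4]=[N:9][C:5](C(F)F)=[CH:3]1`. C6 carries a vinyl group and an ester group and is joined to N4, and N9 is the terminal nitrogen of the diazo unit. On the alkyne, C5 bears the difluoromethyl group, while C3 carries only its hydrogen. Two bonds form, C6-C3 and N9-C5, and a ring of five atoms closes. C6-N4 drops to a single bond and C3-C5 drops to a double bond. In the product, C6 holds the vinyl group and the ester group as well as its two ring bonds.

As drawn, from left to right, this step is a 1,3-dipolar cycloaddition of a diazo compound to an alkyne.

What should the climb look like from the structures alone? The forecaster reasoned that conjugation with the ester group and the vinyl group would make the dipole less nucleophilic. It judged alkynes poorer partners than alkenes for such dipoles, and it expected a barrier raised on both counts. The forecaster reasoned that the new sigma bonds and the consumed pi bond of the alkyne would carry the step downhill. It expected that payoff to be tempered by the lost conjugation at C6 and by the closing of an unsaturated ring of five atoms.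

Before we write any energy on the board, here the level is ωB97M-V/def2-TZVP//B3LYP-D3(BJ)/def2-SVP in the gas phase, energies are told in electronic energy and a barrier is measured from the separated molecules, save where something else is named. The calculation gives a barrier of 16.9 kcal/mol in electronic energy above the separated molecules at ωB97M-V/def2-TZVP//B3LYP-D3(BJ)/def2-SVP in the gas phase. On the height of this climb, the blind forecast of 18.0 kcal/mol for the barrier in electronic energy above the separated molecules at ωB97M-V/def2-TZVP//B3LYP-D3(BJ)/def2-SVP in the gas phase lies 1.1 kcal/mol over the calculated value and counts as a hit.

From where do we count, though? Two partners give us two places to start: the separated molecules and the complex that they form. The same saddle point carries a barrier of 20.9 kcal/mol in electronic energy above the complex of the two partners at ωB97M-V/def2-TZVP//B3LYP-D3(BJ)/def2-SVP in the gas phase. How far apart do the two zeros lie? Counted from the complex of the two partners the barrier in electronic energy at B3LYP-D3(BJ)/def2-SVP in the gas phase is 5.9 kcal/mol higher than counted from the separated molecules. One caution: in a basis of this size each partner borrows the other's basis functions once the two are close, which lowers the complex and the transition state by a few kcal/mol against the separated molecules (basis-set superposition).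

Now we hold the structures fixed and change only the method. One set of structures, the saddle point and the minima on both sides as optimised at B3LYP-D3(BJ)/def2-SVP, gives a barrier in electronic energy above the separated molecules in the gas phase of 13.4 kcal/mol at B3LYP-D3(BJ)/def2-SVP, 12.5 kcal/mol at PBE0-D3(BJ)/def2-SVP, 16.7 kcal/mol at ωB97X-D/def2-SVP and 16.9 kcal/mol at ωB97M-V/def2-TZVP. We take the shifts one at a time. For the first of them, set against B3LYP-D3(BJ)/def2-SVP, PBE0-D3(BJ)/def2-SVP//B3LYP-D3(BJ)/def2-SVP moves the barrier, counted from the separated molecules, by 0.9 kcal/mol: the two values count as about the same; both barriers are in electronic energy in the gas phase. Next on the board, set against B3LYP-D3(BJ)/def2-SVP, ωB97X-D/def2-SVP//B3LYP-D3(BJ)/def2-SVP raises the barrier, counted from the separated molecules, by 3.3 kcal/mol; both barriers are in electronic energy in the gas phase.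

Where does the step lead? The two sides show a reaction energy of -45.6 kcal/mol in electronic energy between the separate, relaxed molecules of the two sides at ωB97M-V/def2-TZVP//B3LYP-D3(BJ)/def2-SVP in the gas phase. The blind forecast of -42.0 kcal/mol for the reaction energy in electronic energy between the separate, relaxed molecules of the two sides at ωB97M-V/def2-TZVP//B3LYP-D3(BJ)/def2-SVP in the gas phase lies 3.6 kcal/mol over the calculated value. The path shows a reaction energy of -41.3 kcal/mol in electronic energy between the minima at the two ends of the path at ωB97M-V/def2-TZVP//B3LYP-D3(BJ)/def2-SVP in the gas phase. The same path shows a reaction energy of -35.6 kcal/mol in electronic energy between the minima at the two ends of the path at B3LYP-D3(BJ)/def2-SVP in the gas phase.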